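In `CC(=O)N1[CH2:4][CH:1]=[C:9](Cl)[CH2:5]1>>CC(=O)n1[cH:4][cH:1][c:9](Cl)[cH:5]1.[H][H]`, the ring nitrogen carries an acetyl group and is bonded to C4 and C5, and each of these two carbons bears one of the named hydrogens, H4 on C4 and H5 on C5. C1 and C9 are the carbons of the ring double bond; C1 is bonded to C4, while C9 is bonded to C5 and bears the chlorine. The step drawn here, read from left to right, is a loss of dihydrogen from a five-membered ring (a 1,4-elimination across the ring). C4-H4 and C5-H5 break and H4-H5 forms, so two bonds are lost, one is made, and the ring stays in `CC(=O)n1ccc(Cl)c1` beside free dihydrogen.

The saddle point and the minima on both sides were optimised at B3LYP-D3(BJ)/def2-SVP in gas phase, and every other level here is a single point on those geometries. How high is the barrier at the geometry's own level, what does each single point give on the same structures, and how far does each stand from the first value? For what comes, energies are given in electronic energy at B3LYP-D3(BJ)/def2-SVP in the gas phase and a barrier is counted from the reactant at its lowest located minimum, unless something else is named. The saddle point comes out with a barrier of 59.1 kcal/mol above the reactant at its lowest located minimum, in electronic energy at B3LYP-D3(BJ)/def2-SVP in the gas phase. The first single point gives a barrier of 63.6 kcal/mol above the reactant at its lowest located minimum, in electronic energy at B3LYP/6-31G(d)//B3LYP-D3(BJ)/def2-SVP in the gas phase. The second yields a barrier of 62.0 kcal/mol above the reactant at its lowest located minimum, in electronic energy at B3LYP-D3(BJ)/6-31G(d)//B3LYP-D3(BJ)/def2-SVP in the gas phase. The third returns a barrier of 63.4 kcal/mol above the reactant at its lowest located minimum, in electronic energy at M06-2X/6-311+G(d,p)//B3LYP-D3(BJ)/def2-SVP in the gas phase.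

Now the reaction energies, in the same order of levels. The step carries a reaction energy of 17.3 kcal/mol between the separate, relaxed molecules of the two sides, in electronic energy at B3LYP-D3(BJ)/def2-SVP in the gas phase. The first single point gives a reaction energy of 16.7 kcal/mol between the separate, relaxed molecules of the two sides, in electronic energy at B3LYP/6-31G(d)//B3LYP-D3(BJ)/def2-SVP in the gas phase. The second yields a reaction energy of 18.4 kcal/mol between the separate, relaxed molecules of the two sides, in electronic energy at B3LYP-D3(BJ)/6-31G(d)//B3LYP-D3(BJ)/def2-SVP in the gas phase. The third returns a reaction energy of 18.2 kcal/mol between the separate, relaxed molecules of the two sides, in electronic energy at M06-2X/6-311+G(d,p)//B3LYP-D3(BJ)/def2-SVP in the gas phase.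

The shifts of the barrier come in that order too. First, with B3LYP-D3(BJ)/def2-SVP as the reference, B3LYP/6-31G(d)//B3LYP-D3(BJ)/def2-SVP gives a barrier, counted from the reactant at its lowest located minimum, that is 4.5 kcal/mol higher, in electronic energy in the gas phase. Next, with B3LYP-D3(BJ)/def2-SVP as the reference, B3LYP-D3(BJ)/6-31G(d)//B3LYP-D3(BJ)/def2-SVP gives a barrier, counted from the reactant at its lowest located minimum, that is 2.9 kcal/mol higher, in electronic energy in the gas phase. Finally, with B3LYP-D3(BJ)/def2-SVP as the reference, M06-2X/6-311+G(d,p)//B3LYP-D3(BJ)/def2-SVP gives a barrier, counted from the reactant at its lowest located minimum, that is 4.3 kcal/mol higher, in electronic energy in the gas phase.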